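`CC(=O)/[CH:3]=[N+:1](/C)[O-:9].[CH:5]#[CH:8]>>CC(=O)[C@@H:3]1[N:1](C)[O:9][CH:8]=[CH:5]1`

`CC(C)(C)/[CH:3]=[N+:1](/C)[O-:9].[CH:5]#[CH:8]>>CC(C)(C)[C@H:3]1[N:1](C)[O:9][CH:8]=[CH:5]1`

Read from left to right, both reactions drawn here are of one class: each is a 1,3-dipolar cycloaddition of a nitrone to an alkyne.

The acetyl member and the tert-butyl member share one reacting core. N1 carries a methyl group and a formal positive charge, O9 is bonded to N1 and carries a formal negative charge, and N1 is double-bonded to C3, which holds one hydrogen. The partner in each case is acetylene, whose two carbons, C5 and C8, are joined by a triple bond. In each reaction two new bonds form, C3-C5 and O9-C8. C3-N1 drops to a single bond, C5-C8 becomes a double bond in the product, and no bond is drawn as breaking. The one group that is changed stands on C3: an acetyl group in the acetyl member, a tert-butyl group in the tert-butyl member. It is bonded directly to an atom that gains a bond, and it lies outside the reacting atoms. In the acetyl member the atom joined to C3 is a carbonyl carbon that also bears a methyl group; in the tert-butyl member it is a carbon bearing three methyl groups. Each product is a neutral ring of five atoms, C3, N1, O9, C8 and C5, with the methyl group on N1, the changed group on C3, and the double bond between C5 and C8.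

All barriers here are electronic energies from one level, B3LYP-D3(BJ)/def2-SVP; the zero of both barriers is the separated molecules; which barrier is the lower is said only for gaps over 1.0 kcal/mol; each structure is the one optimised in the gas phase, with the solvent model added by a single-point calculation.

The barriers in the gas phase are 8.6 kcal/mol for the acetyl member and 11.6 kcal/mol for the tert-butyl member; the acetyl member's is the lower by 3.0 kcal/mol.

In a conductor-like polarizable continuum model of toluene the calculation gives 10.8 kcal/mol for the acetyl member and 13.6 kcal/mol for the tert-butyl member, a gap of 2.8 kcal/mol with the acetyl member as the lower.

The acetyl member's barrier moves by +2.2 kcal/mol from the gas phase to the conductor-like model of toluene, the tert-butyl member's by +2.0 kcal/mol; with its sign, as the tert-butyl member's barrier less the acetyl member's, the gap reads +3.0 kcal/mol and then +2.8 kcal/mol: a move of 0.2 kcal/mol.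

For the 438 pairs counted in this class, which 420 reactions make up, the same change of medium moves a barrier by 2.2 kcal/mol in the median and a pair's gap by 0.2 kcal/mol, sizes without sign; eight of ten gaps move by 0.5 kcal/mol or less; where the gap is called in the gas phase, in 285 pairs, the order holds in the conductor-like model of toluene in 262, turns in none and is too close to call in 23; this pair is among those counted.

Turning to a further pair of the class, the gap in the gas phase stands for the gap in the conductor-like model of toluene, give or take 0.5 kcal/mol in eight cases of ten; the barriers themselves move at least twice as far: 2.2 kcal/mol in the median against 0.2 kcal/mol; what is counted is what the change of medium does to a pair's gap, not the error of the continuum model.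

Here the gap moves by 0.2 kcal/mol, which is within the allowance of 0.5 kcal/mol; and the order stands: the lower barrier is the acetyl member's in the gas phase and in the conductor-like model of toluene.

How often such an estimate holds was counted on some computed cases of the class; for further cases it may hold less often.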